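The bonds to be made and broken are read from the drawn reaction, `N#C[C:3]([CH:4]=[CH2:2])=[CH2:6].COC[CH:8]=[S:9]>>COC[C@@H:8]1[CH2:6][C:3](C#N)=[CH:4][CH2:2][S:9]1`. The step drawn here, read from left to right, is a hetero-Diels-Alder reaction of a diene with a thiocarbonyl compound. The diene `N#C[C:3]([CH:4]=[CH2:2])=[CH2:6]` is a chain of four carbons, C6, C3, C4 and C2, with double bonds at C6-C3 and C4-C2. C6 and C2 are its two methylene ends, C4 bears one hydrogen, and C3 carries the cyano group. The thiocarbonyl compound `COC[CH:8]=[S:9]` has its double bond at C8-S9, and C8 bears one hydrogen and the methoxymethyl group. Two bonds must be made: C6-C8 joins the methylene end on the cyano-bearing carbon to the thiocarbonyl carbon, and C2-S9 joins the other methylene end to sulfur. No bond is lost entirely. C6-C3, C4-C2 and C8-S9 each drop to a single bond, and C3-C4 rises to a double bond. At the saddle point the reacting atoms form a ring of six atoms, and the shape is exo, with methoxymethyl as the reference group. The product `COC[C@@H:8]1[CH2:6][C:3](C#N)=[CH:4][CH2:2][S:9]1` holds a new six-membered ring with one sulfur atom, in which C8 is a stereocentre and the cyano group stands on the ring's double bond at C3. The two barriers are taken from the separated molecules; one level serves throughout, B3LYP-D3(BJ)/def2-SVP, for geometries and harmonic frequencies too; free energies are for ideal gases at 1 atm each, 298.15 K; in this class two molecules meet at the saddle point. Three terms lead from the electronic barrier to the free energy of activation: zero-point energy, thermal enthalpy, and minus the temperature times the entropy, each as a change. A correction of +14.2 kcal/mol leads from this step's barrier of 2.0 kcal/mol in electronic energy to 16.2 kcal/mol in free energy. The entropy term alone comes to +13.2 kcal/mol: at the saddle point two molecules move as one unit, and free motion has turned into vibration. The class is counted over 148 steps: their median correction is +14.7 kcal/mol, and four in five of them fall between +13.8 kcal/mol and +15.8 kcal/mol; the step told here lies inside that range. A margin of 1.1 kcal/mol around the electronic barrier plus 14.7 kcal/mol took in at least four in five of these steps: keep it for a further step. Tried on this step: 2.0 kcal/mol and 14.7 kcal/mol add up to 16.7 kcal/mol; the calculation gives 16.2 kcal/mol: 0.5 kcal/mol off, inside the margin. This step's electronic barrier is better taken from ωB97M-V/def2-TZVP, which on the same geometries gives 9.0 kcal/mol.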